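Look at the drawing with me: `O=[N+]([O-])c1cccc(-[n:2]2[c:4](=O)[o:6][c:7](-c3ccccc3)[n:3]2)c1>>O=[C:4]=[O:6].O=[N+]([O-])c1cccc([N-:2][N+:3]#[C:7]c2ccccc2)c1`. The step drawn here, read from left to right, is a loss of carbon dioxide from a 1,3,4-oxadiazol-2(3H)-one to a nitrile imine.

What sits at the reacting atoms? N2 carries an aryl ring, a benzene ring with a nitro group meta to the attachment at N2. C7 carries a plain phenyl ring. C4 carries a carbonyl oxygen, drawn with a double bond and left without a label. N3 carries no substituent at all.

What is the reactant, then? It is one molecule, and you can trace its five-membered ring through N2, C4, O6, C7 and N3. O6 is the ring oxygen between C4 and C7, and a double bond joins C7 to N3.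

Which bonds are gone on the product side? There are two: C7-O6 breaks and N2-C4 breaks. Which are new? You will find no bond between two atoms that stood apart in the reactant. Look instead at the bonds that remain between the reacting atoms: C4-O6 rises to a double bond, and C7-N3, drawn double in the reactant, is drawn triple in the product.

And what are the two product molecules? C4 leaves with O6 and its carbonyl oxygen as carbon dioxide, a carbon with a double bond to each oxygen. The other molecule is an open chain, the nitrile imine, with the nitrophenyl ring on N2 at one end and the phenyl ring on C7 at the other. In it, N2 bears a formal negative charge and N3 a formal positive charge.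

One set of geometries, optimised at B3LYP-D3(BJ)/def2-SVP, serves both levels; reaction energies are differences between the separate, relaxed molecules of the two sides; the energies are electronic, in the gas phase. From B3LYP/def2-SVP to B3LYP-D3(BJ)/def2-SVP this step's reaction energy goes from 36.7 kcal/mol to 41.8 kcal/mol: a shift of +5.1 kcal/mol. For this class (111 counted steps), the median shift is +4.6 kcal/mol and eight of ten fall between +3.9 kcal/mol and +5.1 kcal/mol; among those counted, this step lies at the upper end of that span. Given a further step of the class, add 4.6 kcal/mol to the value at B3LYP/def2-SVP, and the result estimates that step's reaction energy at B3LYP-D3(BJ)/def2-SVP, allowing 0.7 kcal/mol, that span's farthest reach from its median; what the margin covers is the shift's spread among the counted steps, not the error of either level. Worked on this step, 36.7 kcal/mol plus 4.6 kcal/mol makes 41.3 kcal/mol; the value computed at B3LYP-D3(BJ)/def2-SVP is 41.8 kcal/mol; the two values lie 0.5 kcal/mol apart, inside the margin.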